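What happens when `CC=C=O` meets `CC(C)(C)C=O`, and how high is the climb to the four-membered ring?

Let us begin with what is drawn, since a lot can be read before any number comes in. In `C[CH:3]=[C:8]=O` the carbon C3 carries a methyl group and one hydrogen, and it is joined by a double bond to C8. That carbon C8 carries an oxygen through a second double bond. In `CC(C)(C)[CH:1]=[O:9]` the carbon C1 carries a tert-butyl group and one hydrogen, and it is joined by a double bond to the oxygen O9. Now look at the product, `C[C@H:3]1[C:8](=O)[O:9][C@H:1]1C(C)(C)C`. Its ring has four atoms, and one ring carbon keeps its doubly bonded oxygen. Reading the labels across, C3 is now bonded to C1 and C8 is bonded to O9, so two bonds form. C3-C8 drops to a single bond, and C1-O9 drops to a single bond. The methyl group stays on C3 and the tert-butyl group stays on C1. Those two carbons are neighbours in the ring.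

Here is how a forecaster reasoned from the structures alone. The forecaster expected C3 to bond to C1 and O9 to swing onto C8 only then. It reasoned that C3-C1 would dominate the saddle point with C8-O9 still long. It pictured the ring closure as a second phase past the saddle, and it concluded that the path would run in two stages. It reasoned that much of the reorganisation would come past the saddle, and it judged that the transition state would be central. The forecaster argued that separated charge and the tert-butyl group on C1 would both add to the barrier.

Now let us take the calculation one question at a time. One convention covers the energies from here on: barriers are counted from the complex of the two partners; unless something else is named they are given in electronic energy, in the gas phase, at B3LYP-D3(BJ)/def2-SVP. Bond orders are Wiberg bond orders in the IAO basis and charges are IAO charges.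

Walk along the path from the reactant end, and keep your eye on two pairs of atoms, C3 with C1 and C8 with O9. In the calculation, at 3% of the stretch of the path in which the bonds change the electronic energy at B3LYP-D3(BJ)/def2-SVP in the gas phase is 16.0 kcal/mol above the complex of the two partners, with C3-C1 at 2.57 Å (bond order 0.05), C8-O9 at 2.26 Å (0.07).

Where is the summit? The transition state lies at 35% of the stretch of the path in which the bonds change. The climb to that summit comes out as a 27.4 kcal/mol barrier in electronic energy above the complex of the two partners at B3LYP-D3(BJ)/def2-SVP in the gas phase. The same structure carries a 28.5 kcal/mol barrier in electronic energy above the complex of the two partners at ωB97M-V/def2-TZVP//B3LYP-D3(BJ)/def2-SVP in the gas phase. On the height: the blind forecast of 30.0 kcal/mol for the barrier in electronic energy above the complex of the two partners at B3LYP-D3(BJ)/def2-SVP in the gas phase was 2.6 kcal/mol too high. As for the place of the summit on the path, the blind forecast that the transition state would be central does not hold: judged by how far the bond changes have come, the transition state is early.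

Do the two new bonds change together or one after the other? C3-C1 reaches half of its change at 46% of the stretch of the path in which the bonds change, and C8-O9 reaches half of its change at 42% of that stretch. The blind forecast that C3-C1 would change before C8-O9 along the path stays open: the calculation does not settle it.

What of the overall shape of the path? The forecast that the path would run in two stages does not hold: the path has a single stage.

The last thing to look at is the same two pairs of atoms on the product side. There, at 76% of the stretch of the path in which the bonds change the electronic energy at B3LYP-D3(BJ)/def2-SVP in the gas phase is 4.4 kcal/mol above the complex of the two partners, with C3-C1 at 1.86 Å (bond order 0.83), C8-O9 at 1.41 Å (0.94).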